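`Fc1ccccc1[C:1]#[N+:5][S-:9].CS[C:3]#[CH:4]`

Let's put the two molecules on the board and read them before anything else. On the nitrile sulfide, C1 carries a phenyl ring with a fluorine on the ring carbon next to the point of attachment. C1 is triply bonded to N5, which has a formal positive charge, and N5 carries S9, which has a formal negative charge. In the alkyne, C3 and C4 are the two ends of a triple bond; C3 carries a methylthio group and C4 a hydrogen. The reaction we are looking at is `Fc1ccccc1[C:1]#[N+:5][S-:9].CS[C:3]#[CH:4]>>CS[c:3]1[s:9][n:5][c:1](-c2ccccc2F)[cH:4]1`. As drawn, from left to right, this step is a 1,3-dipolar cycloaddition of a nitrile sulfide to an alkyne. Two bonds form, C1-C4 and S9-C3, and the product has a five-membered ring holding C1, N5, S9, C3 and C4.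

We have one set of geometries to work with: the saddle point and the minima on both sides are optimised at B3LYP-D3(BJ)/def2-SVP, and each other level is a single point on those geometries. What follows is electronic energy at B3LYP-D3(BJ)/def2-SVP in the gas phase wherever nothing else is named, with each barrier counted from the separated molecules. How high is the barrier at the level of the geometries? What happens to that number when the dispersion term goes, when the basis set changes, and when we turn to the other two levels?

We take the shifts before the barriers, beginning with the dispersion term. At B3LYP-D3(BJ)/def2-SVP, in electronic energy, the D3(BJ) dispersion term lowers the barrier, counted from the separated molecules, by 7.3 kcal/mol. Now we keep the dispersion term and turn to the basis set. Set against B3LYP-D3(BJ)/def2-SVP, B3LYP-D3(BJ)/6-31G(d)//B3LYP-D3(BJ)/def2-SVP moves the barrier, counted from the separated molecules, by 0.0 kcal/mol, which counts as about the same, both in electronic energy in the gas phase. With the basis set of the geometries back on the board, two further levels remain. Set against B3LYP-D3(BJ)/def2-SVP, PBE0-D3(BJ)/def2-SVP//B3LYP-D3(BJ)/def2-SVP moves the barrier, counted from the separated molecules, by 0.3 kcal/mol, which counts as about the same, both in electronic energy in the gas phase. The other of the two comes next. Set against B3LYP-D3(BJ)/def2-SVP, ωB97X-D/def2-SVP//B3LYP-D3(BJ)/def2-SVP raises the barrier, counted from the separated molecules, by 4.6 kcal/mol, both in electronic energy in the gas phase.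

Now we write the barriers themselves, in the same order of levels. In the calculation, the barrier in electronic energy above the separated molecules in the gas phase, always with the saddle point and the minima on both sides as optimised at B3LYP-D3(BJ)/def2-SVP, comes to 5.5 kcal/mol at B3LYP-D3(BJ)/def2-SVP, 12.8 kcal/mol at B3LYP/def2-SVP, 5.6 kcal/mol at B3LYP-D3(BJ)/6-31G(d), 5.2 kcal/mol at PBE0-D3(BJ)/def2-SVP and 10.1 kcal/mol at ωB97X-D/def2-SVP.

The same geometries also give the energy between the two sides of the step. What does each level assign to it? Our starting line is a reaction energy in electronic energy between the separate, relaxed molecules of the two sides at B3LYP-D3(BJ)/def2-SVP in the gas phase that comes to -82.5 kcal/mol. Next on the board comes a reaction energy in electronic energy between the separate, relaxed molecules of the two sides at B3LYP/def2-SVP//B3LYP-D3(BJ)/def2-SVP in the gas phase that comes to -74.0 kcal/mol. Underneath we write a reaction energy in electronic energy between the separate, relaxed molecules of the two sides at B3LYP-D3(BJ)/6-31G(d)//B3LYP-D3(BJ)/def2-SVP in the gas phase that comes to -83.3 kcal/mol. Then comes a reaction energy in electronic energy between the separate, relaxed molecules of the two sides at PBE0-D3(BJ)/def2-SVP//B3LYP-D3(BJ)/def2-SVP in the gas phase that comes to -92.8 kcal/mol. The last line on the board is a reaction energy in electronic energy between the separate, relaxed molecules of the two sides at ωB97X-D/def2-SVP//B3LYP-D3(BJ)/def2-SVP in the gas phase that comes to -87.8 kcal/mol.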